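The forecaster thought at once of a ring expansion. In `C[C:4]1(O)O[C:8]1(C)[CH:7]=[C:5]=O` a three-membered ring of C4, C8 and an oxygen atom carries a side chain on C8, in which C7 is doubly bonded to C5 and C5 is doubly bonded to its own oxygen atom. C4 bears a methyl group and a hydroxyl group, and C8 bears a methyl group. In `C[C:4]1(O)O[C:8](C)=[CH:7][C:5]1=O` the ring has five members: C4, the ring oxygen, C8, C7 and C5. To get from the one structure to the other, C4-C8 breaks and C4-C5 forms. In the drawn structures C8-C7 rises to a double bond and C5-C7 drops to a single bond, while the ring oxygen stays bonded to both C4 and C8 throughout. The four carbon atoms C4, C8, C7 and C5 make up the ring of reacting atoms at the transition state.

The forecaster pictured the event as the migration of C4 from C8 to C5. It reasoned that the hydroxyl group, the methyl group and the ring oxygen on C4 would all stabilise positive charge on that carbon as its bond to C8 stretched. It reasoned further that the electron pair left on C8 would spread into the side chain. On this argument the bond from C4 to C8 was expected to be considerably stretched at the saddle point. The contact from C4 to C5 was expected to be still long there, since bonding to C5 should come on slowly in the forecaster's view. The forecaster judged that both distances would be intermediate and that charge separation would be partly developed, so that the transition state should be called central. For the barrier, the forecaster argued that the opening of the small ring and the help of the oxygen substituents should make the stretching of the breaking bond cheaper. It thought that reorganising the cumulated double bonds and building up charge without a surrounding medium would cost something. The height was therefore expected to be moderate.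

Geometry comes first among the computed results. The optimised reactant has C4-C8 measuring 1.48 Å at the reactant end of the path, and at the saddle point the same pair of atoms appears as C4-C8 measuring 1.87 Å at the transition state. On this breaking bond, the forecast of 2.05 Å for C4-C8 is 0.18 Å longer than the calculated value. The other distance in the four-membered array is that of the bond being made, and the calculation locates C4-C5 measuring 2.19 Å; the end value is C4-C5 measuring 1.55 Å at the product end of the path. The blind forecast of 2.20 Å for C4-C5 at the transition state is 0.01 Å longer than the calculated value and counts as a hit.

How far the electronic reorganisation has come is a separate question from the distances, and a convention is needed: by bond order is meant the Wiberg bond order in the IAO basis, by charge the IAO charge, at B3LYP-D3(BJ)/def2-SVP. At the saddle point the analysis shows C4-C8 with a bond order of 0.45 at the transition state and C4-C5 with a bond order of 0.27. The two bonds of the side chain stand there as C8-C7 with a bond order of 1.15 and C5-C7 with a bond order of 1.52. Expressed as progress, C4-C8 stands at 52% of its change in bond order, and C4-C5 stands at 30% of its change in bond order. On average the two forming and breaking bonds stand at 41% of their change in bond order. As to the course of the path, the path runs in one stage. Concerning the place of the saddle point along it, the blind forecast that the transition state would be central holds: the transition state is central.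

The energies remain. For these, energies are given in electronic energy at ωB97M-V/def2-TZVP//B3LYP-D3(BJ)/def2-SVP in the gas phase, unless something else is named, and a barrier is counted from the minimum at the reactant end of the path. The two minima are separated by a reaction energy in electronic energy between the minima at the two ends of the path at ωB97M-V/def2-TZVP//B3LYP-D3(BJ)/def2-SVP in the gas phase that comes to -34.6 kcal/mol. The climb to the saddle point was evaluated with three functionals. The geometry level itself yields a 46.5 kcal/mol barrier in electronic energy above the minimum at the reactant end of the path at B3LYP-D3(BJ)/def2-SVP in the gas phase. A single-point evaluation provides a 50.4 kcal/mol barrier in electronic energy above the minimum at the reactant end of the path at M06-2X/def2-TZVP//B3LYP-D3(BJ)/def2-SVP in the gas phase. The reference value of this account is a 50.1 kcal/mol barrier in electronic energy above the minimum at the reactant end of the path at ωB97M-V/def2-TZVP//B3LYP-D3(BJ)/def2-SVP in the gas phase. Against that number, the blind forecast of 27.0 kcal/mol for the barrier in electronic energy above the minimum at the reactant end of the path at ωB97M-V/def2-TZVP//B3LYP-D3(BJ)/def2-SVP in the gas phase lies 23.1 kcal/mol under the calculated value.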